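Look first at what is drawn, before you think about any energy. The hydroxy member starts as `[H]/[N:5]=[C:6](/[C:8](O)=[CH:3]\C)[NH2:2]` and ends as `C[CH:3]([C:8](O)=[C:6]=[NH:5])[NH2:2]`. The methyl member starts as `[H]/[N:5]=[C:6](/[C:8](C)=[CH:3]\C)[NH2:2]` and ends as `C[CH:3]([C:8](C)=[C:6]=[NH:5])[NH2:2]`. In each, the amino nitrogen N2 sits on C6, the carbon that also carries the imine nitrogen N5. C6 is joined to C8, and C8 is joined to C3, which bears a methyl group. The bond N2-C3 forms and C6-N2 breaks, and the reacting atoms form a ring of four atoms at the transition state. Where is the one change? It is the group on C8, the atom that lies between the carbon N2 leaves and the carbon it reaches.

What would you say from the structures alone? The forecaster pictured a charge-separated passage in which the carbon frame would carry the positive share and the moving nitrogen the negative share. The forecaster reasoned that the lone pair on the hydroxy oxygen could feed electron density into that frame, but was probably mistaken to count on this, since the oxygen sits on C8, the middle carbon of an allyl-like unit, where it can do little to relieve a positive charge. It reasoned that the hydroxy hydrogen could also turn toward the nitrogen in transit and steady it. A methyl group was thought to be a mild donor and otherwise idle. The forecaster expected some extra stabilisation of the hydroxy reactant, but it thought that the gain at the transition state would outweigh this. The hydroxy member was expected to have the lower barrier by a moderate margin.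

A word on convention: what follows is electronic energy at ωB97M-V/def2-TZVP on geometries from B3LYP-D3(BJ)/def2-SVP in the gas phase wherever nothing else is named, with each barrier counted from the minimum at the reactant end of the path. On the order of the two members: the blind forecast that the hydroxy member would have the lower barrier does not hold: the barrier in electronic energy above the minimum at the reactant end of the path at ωB97M-V/def2-TZVP//B3LYP-D3(BJ)/def2-SVP in the gas phase for the hydroxy member, 77.3 kcal/mol, is higher than that for the methyl member, 67.4 kcal/mol. The blind forecast of 3.0 kcal/mol for the gap by which the hydroxy member would lie below the other, both barriers taken in electronic energy above the minimum at the reactant end of the path at ωB97M-V/def2-TZVP//B3LYP-D3(BJ)/def2-SVP in the gas phase, came out 12.9 kcal/mol too large. From one member to the other, the barrier in electronic energy above the minimum at the reactant end of the path at ωB97M-V/def2-TZVP//B3LYP-D3(BJ)/def2-SVP in the gas phase of the hydroxy member lies 9.9 kcal/mol above that of the methyl member.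

Now go into each transition state, and note that charges are IAO charges and bond orders are Wiberg bond orders in the IAO basis, at B3LYP-D3(BJ)/def2-SVP. How far have the two bonds to N2 come? In the calculation, at the transition state of the hydroxy member, N2-C3 is further along than C6-N2, and at the transition state of the methyl member, N2-C3 is further along than C6-N2. As for its place on the path, the transition state is central in both members. Beyond that, the two members are about the same in the mean share of their change in bond order that the two forming and breaking bonds have made and the synchronicity, all at the transition state. Where does each step end? The computed end points say that the reaction energy in electronic energy between the minima at the two ends of the path at ωB97M-V/def2-TZVP//B3LYP-D3(BJ)/def2-SVP in the gas phase for the methyl member, 19.4 kcal/mol, is lower than that for the hydroxy member, 31.1 kcal/mol. Then the migrating nitrogen itself: the charge on N2 at the transition state of the methyl member, -0.38 e, is more negative than that at the transition state of the hydroxy member, -0.35 e. Which charge goes with the barrier in this pair? In this pair the lower barrier in electronic energy above the minimum at the reactant end of the path at ωB97M-V/def2-TZVP//B3LYP-D3(BJ)/def2-SVP in the gas phase goes with the more positive charge on C6 at the transition state.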